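Both reactions join a diene to the same nitroalkene, `[CH2:9]=[C:1](C)[N+](=O)[O-]`, in a six-membered endo transition state. In the first member the diene is `[CH2:8]=[CH:7]/[CH:3]=[CH:5]/C(F)(F)F`, in the second `[CH2:8]=[CH:7]/[CH:3]=[CH:5]/C`. The one group that differs stands on C5, an end of the diene and itself an atom that gains a bond. C5 bonds to C1, the carbon that bears the nitro group and a methyl group. The other diene end, C8, is an unsubstituted methylene carbon and bonds to C9, the methylene end of the nitroalkene. The whole change for the trifluoromethyl member reads `FC(F)(F)/[CH:5]=[CH:3]/[CH:7]=[CH2:8].C[C:1]([N+](=O)[O-])=[CH2:9]>>C[C@:1]1([N+](=O)[O-])[C@@H:5](C(F)(F)F)[CH:3]=[CH:7][CH2:8][CH2:9]1`.

From the structures alone, the forecaster reasoned that the nitro group would leave the alkene short of electrons. It reasoned that the diene should therefore carry as much electron density as it can. A methyl group on C5 was expected to push density into the diene, and the trifluoromethyl group was expected to pull density out of it. The forecaster expected the methyl member to have the lower barrier by a clear margin.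

For the energies that follow, the level is ωB97M-V/def2-TZVP//B3LYP-D3(BJ)/def2-SVP in the gas phase and the energies are given in electronic energy, unless something else is named; a barrier is counted from the separated molecules. On the order of the two members, the blind forecast that the methyl member would have the lower barrier holds: the barrier in electronic energy above the separated molecules at ωB97M-V/def2-TZVP//B3LYP-D3(BJ)/def2-SVP in the gas phase for the methyl member, 15.8 kcal/mol, is lower than that for the trifluoromethyl member, 19.7 kcal/mol. Stated as one difference, the barrier in electronic energy above the separated molecules at ωB97M-V/def2-TZVP//B3LYP-D3(BJ)/def2-SVP in the gas phase of the trifluoromethyl member lies 3.9 kcal/mol above that of the methyl member. As to its size, the blind forecast of 4.0 kcal/mol for the gap by which the methyl member would lie below the other, both barriers taken in electronic energy above the separated molecules at ωB97M-V/def2-TZVP//B3LYP-D3(BJ)/def2-SVP in the gas phase, came out 0.1 kcal/mol too large, which counts as a hit.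

The two transition states can now be set side by side, starting at the bond to the substituted carbon. Along C5-C1, the optimised structures show that C5-C1 at the transition state of the methyl member, 2.69 Å, is longer than that bond at the transition state of the trifluoromethyl member, 2.60 Å. Within the trifluoromethyl member, C5-C1 at the transition state of the trifluoromethyl member, 2.60 Å, is longer than C8-C9, 2.02 Å. For what concerns the progress of the bonds, the bond orders are of Wiberg's kind, in the IAO basis, at B3LYP-D3(BJ)/def2-SVP. In the calculation, C8-C9 is further along than C5-C1 at the transition state of the trifluoromethyl member, and C8-C9 is further along than C5-C1 at the transition state of the methyl member. On how evenly the bonds change, the synchronicity at the transition state of the trifluoromethyl member, 0.63, is larger than that at the transition state of the methyl member, 0.54. Beyond these differences, the two members are about the same in the C8-C9 distance and the mean share of their change in bond order that the two forming bonds have made, all at the transition state, and the transition state is early in both members. At the end of the step, the reaction energy in electronic energy between the separate, relaxed molecules of the two sides at ωB97M-V/def2-TZVP//B3LYP-D3(BJ)/def2-SVP in the gas phase for the methyl member, -47.6 kcal/mol, is lower than that for the trifluoromethyl member, -45.2 kcal/mol.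

Which C5-C1 distance goes with which barrier in this pair?

In this pair the lower barrier in electronic energy above the separated molecules at ωB97M-V/def2-TZVP//B3LYP-D3(BJ)/def2-SVP in the gas phase goes with the longer C5-C1 distance at the transition state.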